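Which groups sit on the reacting atoms of `CC[C:5](/[CH:6]=[N:8]/c1cc(F)cc(F)c1)=[N+:7]=[N-:9]>>CC[c:5]1[cH:6][n:8](-c2cc(F)cc(F)c2)[n:9][n:7]1`? The step drawn here, read from left to right, is a ring closure of an alpha-diazoimine to a 1,2,3-triazole.

Start at the carbon end of the chain. C5 is the diazo carbon: it bears an ethyl group, is joined to N7 of the diazo group, and is bonded to C6. C6 is the imine carbon; it carries one hydrogen and is double-bonded to N8.

What stands on the nitrogens? N8 bears a difluorophenyl ring, with the two fluorines at the meta positions relative to N8. N7 is the inner atom of the diazo group and carries the formal positive charge. N9 is the terminal atom and carries the formal negative charge.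

Which bond is new? N8 and N9 are linked through the chain of C6, C5 and N7, so one bond between these two ends closes a ring. N8-N9 forms, and it is the one bond that the drawing marks as new.

What else changes in the drawing? Written with alternating single and double bonds, the product has C6-C5 rising to a double bond, and N8-C6 and C5-N7 each dropping to a single bond.

What does the product `CC[c:5]1[cH:6][n:8](-c2cc(F)cc(F)c2)[n:9][n:7]1` contain that the reactant lacks? It has a five-membered ring of two carbons and three nitrogens, and it has no formal charges. N8 now has three neighbours: C6, N9 and the phenyl ring. N9 now has two: N7 and N8.

Electronic energies in the gas phase, barriers from the minimum at the reactant end of the path; both levels on geometries from B3LYP-D3(BJ)/def2-SVP.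

At M06-2X/def2-TZVP this step's barrier is 11.6 kcal/mol, at ωB97M-V/def2-TZVP 9.3 kcal/mol: a move by -2.3 kcal/mol. In its class 39 steps are computed alike, median move -2.2 kcal/mol; between -2.7 kcal/mol and -2.2 kcal/mol fall eight of ten moves: this step lies inside that span. The barrier at ωB97M-V/def2-TZVP of a next step computed alike is estimated by its barrier at M06-2X/def2-TZVP with the class's median added, give or take 0.5 kcal/mol: no fewer than eight of ten counted steps lay within the allowance. With nothing added this step's barriers at M06-2X/def2-TZVP and at ωB97M-V/def2-TZVP lie 2.3 kcal/mol apart; the class's median added gives a sum of 9.4 kcal/mol, 0.1 kcal/mol away: within the allowance. The 39 steps counted do not include this step.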